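Which groups sit on the reacting atoms of `Fc1ccc([NH2+:7][BH3-:5])cc1.C[C:4](C(F)(F)F)=[O:8]>>Fc1ccc([NH:7][BH2:5])cc1.C[C@@H:4](C(F)(F)F)[OH:8]`? N7 carries the fluorophenyl ring, B5, H7 and one further hydrogen, and it bears a positive formal charge. The fluorine stands para to N7 on that ring. B5 carries N7, H5 and two further hydrogens, and it bears a negative formal charge. In the ketone, C4 is the carbonyl carbon: it carries a methyl group and a trifluoromethyl group and is double-bonded to O8.

As drawn, from left to right, this step is a transfer of two hydrogens from an amine borane to a carbonyl group.

Which two hydrogens are these? One is H5, taken from boron, and the other is H7, taken from nitrogen. The two further hydrogens on B5 and the further hydrogen on N7 appear unchanged on the product side.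

Where does each hydrogen go? H5 passes to the carbonyl carbon and H7 to the carbonyl oxygen. Boron thus pairs with carbon, and nitrogen pairs with oxygen.

Which bonds change as drawn? B5-H5 breaks and H5-C4 forms. H7-N7 breaks and H7-O8 forms. C4-O8 drops to a single bond. N7 and B5 are joined by a line on each side of the drawing.

What is new in the products? The ketone has become the alcohol `C[C@H:4]([OH:8])C(F)(F)F`, in which C4 is a stereocentre drawn with one configuration and O8 is a hydroxyl oxygen. The other product, `BNc1ccc(F)cc1`, is drawn neutral, with the two formal charges gone.

Both barriers are electronic energies in the gas phase, counted from the complex of the two partners, on geometries from B3LYP-D3(BJ)/def2-SVP. The two molecules first bind to a complex that lies 13.6 kcal/mol below them at B3LYP-D3(BJ)/def2-SVP; the saddle point lies above that complex and 7.4 kcal/mol below the separated molecules: hence the barriers here count from the complex. Keep basis-set superposition in mind: with a double-zeta basis, partners that sit close use each other's basis functions, so the complex and the saddle point both come out a few kcal/mol too low relative to the separated molecules. +1.6 kcal/mol: by so much this step's barrier moves from B3LYP-D3(BJ)/def2-SVP, 6.2 kcal/mol, to B3LYP-D3(BJ)/def2-TZVP, 7.8 kcal/mol. The 155 steps of its class computed alike show +1.4 kcal/mol in the median for that change, eight of ten between +0.7 kcal/mol and +1.9 kcal/mol: this step lies inside that span. What to allow for on a next step of this class computed alike: 0.7 kcal/mol around the barrier at B3LYP-D3(BJ)/def2-SVP with the class's median added, as in eight of ten or more of these steps. This step's own sum, 7.6 kcal/mol, misses its barrier at B3LYP-D3(BJ)/def2-TZVP by 0.2 kcal/mol: within the allowance; without the median added the miss is 1.6 kcal/mol; this step is itself among the 155 steps counted.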